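Start with the ring of atoms in which the bonds change, and trace it on the reactant `CCO[C@@H:4]([O:8][CH:9]=[CH2:6])[CH:1]=[CH2:7]`. Go from C7 to C1, on to C4, across to O8, then to C9 and C6. That is a chain of six atoms, and C6 and C7 are its two open ends, each a terminal methylene carbon of a vinyl group. Now look at the product `CCO/[CH:4]=[CH:1]/[CH2:7][CH2:6][CH:9]=[O:8]`. What has happened? C6-C7 forms as a new bond between the two ends, and O8-C4 breaks in the middle of the chain. The double bonds move round accordingly. C9-O8 rises to a double bond and gives the aldehyde. C4-C1 rises to a double bond, and this alkene carries the ethoxy group. C6-C9 drops to a single bond. C1-C7 drops to a single bond. One bond forms and one breaks, all within the same step.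

What does the saddle point look like? There the reacting atoms form a ring of six atoms, and its shape is a chair. The geometry was found at B3LYP-D3(BJ)/def2-SVP, for the saddle point and for the minima on both sides, and each of the other levels is a single point on those structures.

You now have two open questions. How high is the barrier at the level of the geometry? And how does the number differ when another level is put on the same structures?

One convention before any number: energies are given in electronic energy at B3LYP-D3(BJ)/def2-SVP in the gas phase, unless something else is named, and a barrier is counted from the reactant at its lowest located minimum. At the geometry's own level, the climb to the chair is a barrier of 22.6 kcal/mol in electronic energy above the reactant at its lowest located minimum at B3LYP-D3(BJ)/def2-SVP in the gas phase. Next take the close neighbour in basis set, where the computed value is a barrier of 25.5 kcal/mol in electronic energy above the reactant at its lowest located minimum at PBE0-D3(BJ)/def2-SVP//B3LYP-D3(BJ)/def2-SVP in the gas phase. Then come two levels that share a name in front; the first of them gives a barrier of 30.5 kcal/mol in electronic energy above the reactant at its lowest located minimum at M06-2X/6-31G(d)//B3LYP-D3(BJ)/def2-SVP in the gas phase. Its partner yields a barrier of 29.9 kcal/mol in electronic energy above the reactant at its lowest located minimum at M06-2X/def2-TZVP//B3LYP-D3(BJ)/def2-SVP in the gas phase. The remaining level returns a barrier of 28.5 kcal/mol in electronic energy above the reactant at its lowest located minimum at ωB97X-D/def2-TZVP//B3LYP-D3(BJ)/def2-SVP in the gas phase.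

And what does the step release? For the reaction as a whole the calculation finds a -18.4 kcal/mol reaction energy in electronic energy between the separate, relaxed molecules of the two sides at B3LYP-D3(BJ)/def2-SVP in the gas phase.

Now the shifts against the geometry's own level, in the same order. In electronic energy in the gas phase, the change from B3LYP-D3(BJ)/def2-SVP to PBE0-D3(BJ)/def2-SVP//B3LYP-D3(BJ)/def2-SVP raises the barrier, counted from the reactant at its lowest located minimum, by 2.9 kcal/mol. In electronic energy in the gas phase, the change from B3LYP-D3(BJ)/def2-SVP to M06-2X/6-31G(d)//B3LYP-D3(BJ)/def2-SVP raises the barrier, counted from the reactant at its lowest located minimum, by 7.9 kcal/mol. In electronic energy in the gas phase, the change from B3LYP-D3(BJ)/def2-SVP to M06-2X/def2-TZVP//B3LYP-D3(BJ)/def2-SVP raises the barrier, counted from the reactant at its lowest located minimum, by 7.2 kcal/mol. In electronic energy in the gas phase, the change from B3LYP-D3(BJ)/def2-SVP to ωB97X-D/def2-TZVP//B3LYP-D3(BJ)/def2-SVP raises the barrier, counted from the reactant at its lowest located minimum, by 5.9 kcal/mol.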